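The two reactants are `C/[N:1]=[N:9]/[C-:7]=[NH2+]` and `O=[CH:4]O`, and the product is `C[N:1](/[N:9]=[CH:7]/N)[C:4](=O)O`. In the first reactant N1 bears a methyl group and is drawn with a double bond to N9. N9 is joined to C7, which carries a formal negative charge and is drawn with a double bond to a cationic amino nitrogen. In the second reactant, formic acid, C4 carries a carbonyl oxygen, a hydroxyl group and the hydrogen H4. In the product the former H4 sits on C7, and C4 sits on N1 with both of its oxygen atoms still attached, so a carboxyl group now hangs on the methylated nitrogen. Reading the two sides against each other gives the list of changes. C7-H4 forms, N1-C4 forms, and C4-H4 breaks. N1-N9, drawn double in the reactant, drops to a single bond, as does the bond from C7 to the amino nitrogen, while N9-C7 rises to a double bond. The atoms N1, N9, C7, H4 and C4 close a ring of five atoms at the transition state, with the hydrogen passing from one carbon to the other across it.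

Several things are open. How high is the climb? Where on the path does the transition state lie? How far have the hydrogen transfer and the new bond to nitrogen come at that point? Does the path pass through one stage or through several?

Two conventions are needed for the answers: energies are given in electronic energy at B3LYP-D3(BJ)/def2-SVP in the gas phase, unless something else is named, and a barrier is counted from the complex of the two partners; and the bond orders are of Wiberg's kind, in the IAO basis.

The place to look is the summit of the path, where H4 stands between C4 and C7 while C4 faces N1. There, 45% into the stretch of the path in which the bonds change, the electronic energy at B3LYP-D3(BJ)/def2-SVP in the gas phase stands at 24.4 kcal/mol above the complex of the two partners; C7-H4 is 1.49 Å long (bond order 0.34), N1-C4 is 2.05 Å long (0.34), C4-H4 is 1.29 Å long (0.57). This is the saddle point itself, for which the calculation gives a barrier in electronic energy above the complex of the two partners at B3LYP-D3(BJ)/def2-SVP in the gas phase that comes to 24.4 kcal/mol. A single-point energy on the same geometry yields a barrier in electronic energy above the complex of the two partners at ωB97M-V/def2-TZVP//B3LYP-D3(BJ)/def2-SVP in the gas phase that comes to 24.7 kcal/mol. On the position of the summit, judged by how far the bond changes have come, the transition state is early. For the bond that C4 gives up and the bond that C4 takes on, at the transition state, C4-H4 and N1-C4 are about equally far along.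

How do the three changes spread over the path? Each bond has a midpoint of its own change. For the two bonds to hydrogen, C4-H4 is half changed at 48% of the stretch of the path in which the bonds change, and C7-H4 is half changed at 48% of that stretch. For the bond to nitrogen, N1-C4 is half changed at 55% of that stretch. As to the number of stages, the path has a single stage.

What remains is the product side of the summit. The things to look at there are the distance of H4 from the carbon it came from, the length of its bond to C7, and the separation that is left between N1 and the carboxyl carbon C4. In the computed path, 76% into the stretch of the path in which the bonds change, the electronic energy at B3LYP-D3(BJ)/def2-SVP in the gas phase stands at 9.4 kcal/mol below the complex of the two partners; C7-H4 is 1.11 Å long (bond order 0.88), N1-C4 is 1.74 Å long (0.76), C4-H4 is 2.07 Å long (0.03).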